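Study notes on `[CH2:6]=[CH:3][O:4][CH2:5]/[CH:8]=[CH:1]/Cc1ccccc1`. Start with the drawing. C1 carries a benzyl group and is joined by a trans double bond to C8. C8 is bonded to C5, a methylene carbon that holds O4. O4 holds the vinyl group, with C3 double-bonded to C6, and C6 is a bare methylene end. The phenyl ring stands one carbon away from C1, and the benzyl group is the one substituent on the six reacting atoms.

The labelled reaction is `c1ccc(C/[CH:1]=[CH:8]/[CH2:5][O:4][CH:3]=[CH2:6])cc1>>c1ccc(C[C@H:1]([CH2:6][CH:3]=[O:4])[CH:8]=[CH2:5])cc1`. Going through it atom by atom: C6-C1 forms and O4-C5 breaks. C3-O4 rises to a double bond and C5-C8 rises to a double bond. C6-C3 drops to a single bond and C8-C1 drops to a single bond. The product is the aldehyde `[CH2:5]=[CH:8][C@@H:1]([CH2:6][CH:3]=[O:4])Cc1ccccc1`, where C1 bears the benzyl group, the vinyl group made of C8 and C5, and the C6 methylene that runs to the aldehyde carbon C3.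

The fork lies in the shape alone. Both paths make and break exactly these bonds, and in both the reacting atoms form a ring of six atoms at the transition state. That ring is a chair on one path and a boat on the other.

The forecaster reasoned that a chair would let the benzyl group on C1 sit pseudoequatorial and let the partial bonds around C1 and C6 stagger. The forecaster pictured a boat with the ends of the forming bond eclipsing the rest of the ring. It expected close contacts between hydrogens on C3 and C8 at the flagpole positions of a boat. The forecaster argued that nothing here would stabilise a boat, with no ring fusion and no constraint on the allyl or vinyl fragment. The forecaster thought that a phenyl ring one carbon removed from C1 should leave the chair preference intact. The forecaster reasoned that the benzyl group would widen the gap slightly, since a boat would have to tolerate eclipsing or push that group inward. The forecaster expected that the chair path would have the lower barrier, and it guessed a definite figure for the gap.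

Energies are given in electronic energy at ωB97M-V/def2-TZVP//B3LYP-D3(BJ)/def2-SVP in the gas phase, unless something else is named, and a barrier is counted from the reactant at its lowest located minimum. On the ordering of the two paths, the blind forecast that the chair path would have the lower barrier holds: the barrier in electronic energy above the reactant at its lowest located minimum at ωB97M-V/def2-TZVP//B3LYP-D3(BJ)/def2-SVP in the gas phase on the boat path, 38.1 kcal/mol, is higher than that on the chair path, 33.1 kcal/mol. The blind forecast of 5.0 kcal/mol for the gap by which the chair path would lie below the other, both barriers taken in electronic energy above the reactant at its lowest located minimum at ωB97M-V/def2-TZVP//B3LYP-D3(BJ)/def2-SVP in the gas phase, came out exactly right, which counts as a hit.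

In the calculation, the barrier in electronic energy above the reactant at its lowest located minimum at ωB97M-V/def2-TZVP//B3LYP-D3(BJ)/def2-SVP in the gas phase of the chair path lies 5.0 kcal/mol below that of the boat path. For this pair, the chair path is favoured over the boat path, of the paths computed. A second pair of barriers comes from the method behind the geometries: the barrier in electronic energy above the reactant at its lowest located minimum at B3LYP-D3(BJ)/def2-SVP in the gas phase on the chair path, 27.8 kcal/mol, is lower than that on the boat path, 31.6 kcal/mol. At the product end, the reaction energy in electronic energy between the separate, relaxed molecules of the two sides at ωB97M-V/def2-TZVP//B3LYP-D3(BJ)/def2-SVP in the gas phase on the boat path, -16.0 kcal/mol, and that on the chair path, -16.0 kcal/mol, are about the same.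

Now the transition states themselves, one path at a time. For what comes next, bond orders are Wiberg bond orders in the IAO basis, at B3LYP-D3(BJ)/def2-SVP. The chair saddle point shows lengths of 2.36 Å for C6-C1 and 1.94 Å for O4-C5 at the chair transition state. In bond-order terms, C6-C1 has covered 31% of the way to its product bond order, and O4-C5 has covered 55% of the way to its product bond order. At the chair transition state, O4-C5 is further along than C6-C1.

On the boat path, the optimised structure has lengths of 2.43 Å for C6-C1 and 2.01 Å for O4-C5 at the boat transition state. Its bond orders give this: C6-C1 has covered 29% of the way to its product bond order, and O4-C5 has covered 62% of the way to its product bond order. O4-C5 is further along than C6-C1 at the boat transition state. As for where each saddle point stands along its path, the transition state is central in both paths.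

Next, the two paths side by side, bond by bond. For the forming bond, the share of its change in bond order that C6-C1 has made at the boat transition state, 29%, and that at the chair transition state, 31%, are about the same. For the breaking bond, the share of its change in bond order that O4-C5 has made at the chair transition state, 55%, is smaller than that at the boat transition state, 62%. In distances, O4-C5 at the chair transition state, 1.94 Å, is shorter than that bond at the boat transition state, 2.01 Å. Likewise at the new bond, C6-C1 at the chair transition state, 2.36 Å, is shorter than that bond at the boat transition state, 2.43 Å.

Does the C6-C1 distance at the transition state go along with the barrier here?

In this pair the lower barrier in electronic energy above the reactant at its lowest located minimum at ωB97M-V/def2-TZVP//B3LYP-D3(BJ)/def2-SVP in the gas phase goes with the shorter C6-C1 distance at the transition state.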